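Note to self, one pair to keep. The bromo member: `C[C:9]1=[C:8](Br)[CH2:6][C:5](=[O:1])[CH2:7]1>>C[C:9]([C:8](Br)=[CH2:6])=[CH2:7].[C-:5]#[O+:1]`. The oxazol-2-yl member: `C[C:9]1=[C:8](c2ncco2)[CH2:6][C:5](=[O:1])[CH2:7]1>>C[C:9]([C:8](c1ncco1)=[CH2:6])=[CH2:7].[C-:5]#[O+:1]`. The pair shown is made of two reactions of a single class: from left to right as drawn, a cheletropic loss of carbon monoxide from a cyclic ketone to a diene each time.

Same in both reactions: the left-hand side is a single cyclic ketone with a five-membered ring, and the right-hand side is two molecules, a diene and carbon monoxide. Reading the labels, the ring runs C5, C6, C8, C9, C7 and back to C5, with the carbonyl oxygen O1 on C5. On the right-hand side, C5 and O1 make up the carbon monoxide, and the chain C6, C8, C9, C7 is the carbon backbone of the diene. Gone from the drawing: C6-C5 and C7-C5 both break, and the ring is lost with them. New in the drawing: C6-C8 rises to a double bond, C9-C7 rises to a double bond, and C8-C9 drops to a single bond. C5-O1 is drawn double on the left-hand side and triple on the right-hand side. The one group that is changed hangs on C8, on each side: a bromine atom in the bromo member, an oxazol-2-yl ring in the oxazol-2-yl member. That puts it directly on an atom whose bonds change. Counting towards the bonds that break, C6 stands between C8 and C5.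

Only the kind of energy changes; level and medium stay B3LYP-D3(BJ)/def2-SVP and the gas phase; reaction energies are ranked with their signs, the more negative being the lower, and not ranked at 1.0 kcal/mol or less apart; right-hand side less left-hand side, taken between the separate, relaxed molecules of the two sides: that is either member's reaction energy; reactants and products keep the structures optimised at B3LYP-D3(BJ)/def2-SVP, where their harmonic frequencies are computed as well; free energy is meant at 298.15 K, with each molecule as an ideal gas at 1 atm; two product molecules have more free motion than the one reactant had, and only the free energy counts that gain of entropy. The bromo member's reaction energy in electronic energy amounts to 33.9 kcal/mol, the oxazol-2-yl member's to 35.8 kcal/mol; the two differ by 1.9 kcal/mol, with the bromo member the lower. Taken in free energy, the reaction energy is 19.0 kcal/mol in the bromo member's case and 21.3 kcal/mol in the oxazol-2-yl member's; the two differ by 2.3 kcal/mol, with the bromo member the lower. On paper, the oxazol-2-yl member's reaction forwards and the bromo member's backwards add up to an exchange, whose energy is the oxazol-2-yl member's reaction energy less the bromo member's. On going from electronic energy to free energy the reaction energy of the bromo member shifts by -14.9 kcal/mol, the one of the oxazol-2-yl member by -14.5 kcal/mol; the difference reads +1.9 kcal/mol in electronic energy and +2.3 kcal/mol in free energy and so changes by 0.4 kcal/mol. For this class the count runs over 320 pairs, which draw on 264 reactions: signs aside, the median is 14.8 kcal/mol for a reaction energy's shift and 0.3 kcal/mol for a difference's change, and 0.7 kcal/mol bounds the change in eight pairs out of ten; a lower member is named in electronic energy in 192 pairs; in free energy that member stays lower in 163, gives way in none, and the call is too close in 29; this pair was itself counted. For a pair of the class that was not counted, no correction is applied: the difference in electronic energy is taken over in free energy, and eight times out of ten that misses by 0.7 kcal/mol or less; the lower member stays the lower in 163 of 192 pairs that can be ranked; one reaction energy alone shifts by 14.8 kcal/mol in the median, at least double the 0.3 kcal/mol of a difference; the counts compare one setting with the other and give no verdict on the harmonic treatment. In this pair the difference changes by 0.4 kcal/mol, within the rule's 0.7 kcal/mol; in electronic energy as in free energy, the lower reaction energy belongs to the bromo member.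

How often such an estimate holds was counted on some computed cases of the class; for further cases it may hold less often.

On the same geometries the more reliable ωB97M-V/def2-TZVP gives electronic reaction energies of +28.0 kcal/mol for the bromo member and +29.1 kcal/mol for the oxazol-2-yl member.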